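Question: for the ring-expanding step `C[C-:5]=[N+:7]=[N:9][C:8]1(O)[N:1]=[CH:4]1>>C[c:5]1[n:1][cH:4][c:8](O)[n:9][n:7]1`, how much does the barrier move when the level of theory is changed while the geometries stay those of a single optimisation?

Answer. In the reactant `C[C-:5]=[N+:7]=[N:9][C:8]1(O)[N:1]=[CH:4]1`, C8 belongs to a three-membered ring along with N1 and C4. C8 also carries a hydroxyl group and the chain nitrogen N9. N9 is bonded to the positively charged N7. N7 is bonded to C5, which bears the negative formal charge and a methyl group. C4 holds one hydrogen and is drawn with a double bond to N1. In the product `C[c:5]1[n:1][cH:4][c:8](O)[n:9][n:7]1`, the six labelled atoms make up a six-membered ring in which N1 sits between C5 and C4. Reading one drawing against the other, C5-N1 forms and C8-N1 breaks, so N1 leaves C8 and ends up attached to the carbon at the end of the chain. At the saddle point the reacting atoms form a ring of five atoms.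

The saddle point and the minima on both sides were optimised at B3LYP-D3(BJ)/def2-SVP, and every other level is a single point on those geometries. What is open is this: which way does each of the other levels move the barrier, and by how much? The convention comes before any energy: unless something else is named, an energy here is an electronic energy at B3LYP-D3(BJ)/def2-SVP in the gas phase, and a barrier is counted from the minimum at the reactant end of the path.

The shifts are taken by level in turn, starting with the same basis set. The calculation gives that, set against B3LYP-D3(BJ)/def2-SVP, B3LYP/def2-SVP//B3LYP-D3(BJ)/def2-SVP raises the barrier, counted from the minimum at the reactant end of the path, by 1.3 kcal/mol, both in electronic energy in the gas phase. Next come the two levels with the other basis set. The calculation gives that, set against B3LYP-D3(BJ)/def2-SVP, M06-2X/def2-TZVP//B3LYP-D3(BJ)/def2-SVP raises the barrier, counted from the minimum at the reactant end of the path, by 2.4 kcal/mol, both in electronic energy in the gas phase. For the remaining level it gives that, set against B3LYP-D3(BJ)/def2-SVP, ωB97M-V/def2-TZVP//B3LYP-D3(BJ)/def2-SVP lowers the barrier, counted from the minimum at the reactant end of the path, by 1.2 kcal/mol, both in electronic energy in the gas phase.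

How high, then, is the barrier itself at each level? According to the calculation, the barrier in electronic energy above the minimum at the reactant end of the path in the gas phase, always with the saddle point and the minima on both sides as optimised at B3LYP-D3(BJ)/def2-SVP, comes to 14.2 kcal/mol at B3LYP-D3(BJ)/def2-SVP, 15.5 kcal/mol at B3LYP/def2-SVP, 16.6 kcal/mol at M06-2X/def2-TZVP and 13.0 kcal/mol at ωB97M-V/def2-TZVP.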